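`N#C[C:5]1=[C:4](c2ccccc2Cl)[C@H:9]2O[C@@H:6]1[CH:1]=[CH:7]2`

C9-C4 and C6-C5 are the two bonds that have to break in `N#C[C:5]1=[C:4](c2ccccc2Cl)[C@H:9]2O[C@@H:6]1[CH:1]=[CH:7]2>>N#C[C:5]#[C:4]c1ccccc1Cl.o1[cH:9][cH:7][cH:1][cH:6]1`, and no bond forms between atoms that were apart. Let us read the left side slowly, as `N#C[C:5]1=[C:4](c2ccccc2Cl)[C@H:9]2O[C@@H:6]1[CH:1]=[CH:7]2`. The ring of six carbons runs C9, C4, C5, C6, C1, C7, and the oxygen bridges C9 and C6, which gives two five-membered rings that share that oxygen. C4 carries the chlorophenyl ring and C5 carries the cyano group, and these two carbons share a double bond. C1 and C7 share the other ring double bond of the drawing.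

On the right side stand the alkyne `N#C[C:5]#[C:4]c1ccccc1Cl` and furan, `[cH:1]1[cH:7][cH:9]o[cH:6]1`. Following the drawing, C5-C4 goes from double to triple, C9-C7 rises to a double bond, C1-C6 rises to a double bond, and C7-C1 drops to a single bond. The oxygen stays on C9 and C6 and sits in the new five-membered ring.

The step drawn here, read from left to right, is a retro-Diels-Alder loss of an alkyne from a 7-oxanorbornadiene to a furan.

Before we put any number on the board, we fix our terms. The level is B3LYP-D3(BJ)/def2-SVP in the gas phase and the energies are given in electronic energy, unless something else is named; a barrier is counted from the minimum at the reactant end of the path. Charges are IAO charges and bond orders are Wiberg bond orders in the IAO basis.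

Our questions concern the place of the saddle point, its height and the timing of the two breaking bonds. Where on the path does the transition state lie? The transition state comes at 46% of the stretch of the path in which the bonds change. How high is it? The calculation finds a barrier of 32.6 kcal/mol in electronic energy above the minimum at the reactant end of the path at B3LYP-D3(BJ)/def2-SVP in the gas phase. The second energy calculation gives a barrier of 39.0 kcal/mol in electronic energy above the minimum at the reactant end of the path at ωB97M-V/def2-TZVP//B3LYP-D3(BJ)/def2-SVP in the gas phase. How far have the bond changes come at that point? Judged by how far the bond changes have come at the transition state, 59% on average (under 40% early, over 60% late), the transition state is central; the per cent of the stretch says where it lies on the way, which is another measure.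

Now the two breaking bonds, C9-C4 on one side of the ring and C6-C5 on the other. Which of them has gone further at the transition state? At the transition state, C9-C4 and C6-C5 are about equally far along. Does the pair stay matched along the path, or does one bond go and then the other? Along the path C9-C4 and C6-C5 change together. Along the path the bonds change in one stage.

We now go on along the path and read C9-C4 and C6-C5 again. 50% into the stretch of the path in which the bonds change, the electronic energy at B3LYP-D3(BJ)/def2-SVP in the gas phase stands at 32.4 kcal/mol above the minimum at the reactant end of the path; C9-C4 is 2.19 Å long (bond order 0.34), C6-C5 is 2.17 Å long (0.34). The atoms to watch next are C4 and C5, which carry the chlorophenyl ring and the cyano group. 96% into that stretch the energy stands at 19.9 kcal/mol; C9-C4 is 2.66 Å long (bond order 0.06), C6-C5 is 2.66 Å long (0.05). At 96% of that stretch the path is not yet at its end: the energy there lies 13.1 kcal/mol above the minimum at the product end of the path. The step carries a reaction energy in electronic energy between the minima at the two ends of the path at B3LYP-D3(BJ)/def2-SVP in the gas phase that comes to 6.8 kcal/mol.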